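Start with what the forecaster could see and what it could not. It saw the structures, the bonds that change, the level and the medium. It saw nothing of the numbers. The step it was shown runs like this: `O=[C:9]1[O:2][C@H:11]2[CH:8]=[CH:1][C@:3]1(C(F)(F)F)[CH:5]=[C:7]2C(F)F>>O=[C:9]=[O:2].FC(F)[c:7]1[cH:11][cH:8][cH:1][c:3](C(F)(F)F)[cH:5]1`.

The step drawn here, read from left to right, is a retro-Diels-Alder loss of carbon dioxide from the bicyclic adduct of a 2-pyrone and an alkyne.

Before anyone guesses anything, read the drawing with me. What holds the bicycle together? Three bridges run between the bridgeheads C3 and C11, each of two atoms: C1 and C8, C5 and C7, and C9 and O2. C9 is the carbonyl carbon of the lactone, joined to C3 on one side and to O2 on the other. O2 in turn is joined to C11. C3 carries the trifluoromethyl group, and C7, a ring neighbour of C11, carries the difluoromethyl group. The double bonds of the drawing are C1-C8 and C5-C7, and the ring bonds C3-C1, C3-C5, C8-C11 and C11-C7 are drawn single.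

Now, which bonds have to go? C3-C9 breaks and C11-O2 breaks. That frees C9 and O2 as one small molecule, in which O2-C9 rises to a double bond. The six carbons C1, C3, C5, C7, C8 and C11 stay behind as a benzene ring. You can check the substituents on that ring: the two fluorinated groups stay on C3 and C7, with C5 between them, and C1, C5, C8 and C11 each bear one hydrogen.

What would the forecaster make of this? The forecaster reasoned that the step should be strongly downhill, since the ring would gain aromatic stabilization and a very stable small molecule would leave. The forecaster concluded that the transition state should come early and still resemble the reactant. The forecaster argued that the pull of the trifluoromethyl group should hold back the stretch of C3-C9. The forecaster supposed that the difluoromethyl group on C7 should ease the stretch of C11-O2 by stabilizing allylic character at C11, a premise that is probably mistaken, since this group withdraws electrons and would destabilize any positive charge there. The forecaster guessed a length for each of these two bonds at the transition state. The forecaster judged that the large product stabilization should ease the climb, and it guessed a figure for the barrier.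

Now open the calculation, and take the geometry ahead of any energy. How is the path built? The path has a single stage.

What happens to the carbon-carbon bond? The optimised structures have C3-C9 at 1.56 Å at the reactant end of the path, and then C3-C9 at 1.81 Å at the transition state. The forecast of 2.22 Å for C3-C9 came out 0.41 Å too long.

And the carbon-oxygen bond? Along the same path you find C11-O2 at 1.46 Å at the reactant end of the path, and then C11-O2 at 1.89 Å at the transition state. The forecast of 2.10 Å for C11-O2 came out 0.21 Å too long.

Distances are one view of the saddle point, and you also want the bonding itself. Here by bond order is meant the Wiberg bond order in the IAO basis, by charge the IAO charge, at B3LYP-D3(BJ)/def2-SVP. What remains of the two breaking bonds at that point? The bond order of C3-C9 at the transition state, 0.59, is larger than that of C11-O2, 0.47.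

Now look around the ring, where the electrons have to end up. The two double bonds of the drawing carry C1-C8 with a bond order of 1.72 at the transition state and C5-C7 with a bond order of 1.68. At the C3 bridgehead the ring has C3-C1 with a bond order of 1.09 and C3-C5 with a bond order of 1.10. At the C11 bridgehead it has C8-C11 with a bond order of 1.16 and C11-C7 with a bond order of 1.14. The leaving fragment, for its part, has O2-C9 with a bond order of 1.41.

Where, then, do the two breaking bonds stand on their way from one end of the path to the other? C3-C9 has made 33% of its change in bond order, and C11-O2 has made 48% of its change in bond order. The two breaking bonds have made 40% of their change in bond order on average, with a synchronicity of 0.81 at the transition state. The blind forecast that the transition state would be early does not hold: the transition state is central.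

That leaves the energy, and you need its terms stated. Here unless something else is named, an energy here is a free energy (low modes after Grimme, 1 M) at ωB97M-V/def2-TZVP on geometries from B3LYP-D3(BJ)/def2-SVP in the gas phase, and a barrier is counted from the minimum at the reactant end of the path. For the step as a whole, the calculation arrives at a reaction energy in free energy (low modes after Grimme, 1 M) between the minima at the two ends of the path at ωB97M-V/def2-TZVP//B3LYP-D3(BJ)/def2-SVP in the gas phase that comes to -53.5 kcal/mol. And how high is the pass on the way there? The calculation gives a barrier of 17.8 kcal/mol in free energy (low modes after Grimme, 1 M) above the minimum at the reactant end of the path at ωB97M-V/def2-TZVP//B3LYP-D3(BJ)/def2-SVP in the gas phase. The blind forecast of 24.0 kcal/mol for the barrier in free energy (low modes after Grimme, 1 M) above the minimum at the reactant end of the path at ωB97M-V/def2-TZVP//B3LYP-D3(BJ)/def2-SVP in the gas phase came out 6.2 kcal/mol too high.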